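`CC(C)([O:5][C:4]([N:6]1[CH2:9][CH2:2][N:1]([CH2:7][CH2:8]1)[c:3]1[cH:10]cc(NC(=O)/C=C/c2ccccc2)cc1F)=O)C`

The part that moves is the saturated ring, the chain C9-C2-N1-C7-C8-N6 closed by the bond between N6 and C9.

`CC(C)([O:5][C:4]([N:6]1[CH2:9][CH2:2][N:1]([CH2:7][CH2:8]1)[c:3]1[cH:10]cc(NC(=O)/C=C/c2ccccc2)cc1F)=O)C`

N1 carries the fluorinated aryl ring through C3, and N6 carries the carbamate through C4. What happens to this ring? The motion is a piperazine ring moving out of its chair. Where will your figures come from? Both geometries and energies are those of OrbMol v2 (a neural network potential).

The forecaster, given only the drawing and the motion, began with the nitrogens and judged that neither behaved like a plain amine. N6 shared its lone pair with the carbamate and stayed nearly flat, which made the ring forgiving there, while the partial double bond to C4 was held to survive the whole passage. N1 was taken to conjugate only partly with the aryl ring, which the ortho fluorine twisted a little, and so to stay somewhat pyramidal and flatten cheaply. C3 was pictured staying pseudo-equatorial in the twist form, with the aryl ring rotating a little to avoid the hydrogens on C2 and C7, and the cinnamide arm and the tert-butyl group were left as spectators. The forecaster then started from the cost of the same motion in an all-carbon ring and trimmed both the barrier and the energy of the twist form, reasoning that the nitrogens carried fewer eclipsing hydrogens and could both flatten. Some strain on the conjugation in the twisted form pulled back against that, and the reverse barrier was judged small.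

Now the calculation. The two minima are a chair and a twist-boat. Where does the aryl ring sit at the start? In the chair, C3 on N1 is equatorial. How do you read the energies? Energies are gas-phase electronic energy, counted from the first minimum. The ring crosses a 7.5 kcal/mol barrier. The path was followed from a single starting conformer. Counted from the start, the final form is 5.2 kcal/mol higher. In the twist-boat you face 2.3 kcal/mol for the reverse step. What do the groups on the ring do at the top of the climb? At the transition state the departure from flat about C4-N6 comes to about 0°. At the transition state the twist about N1-C3 (zero when flat) comes to about 60°. What stands behind these figures? The potential was built to copy ωB97M-V/def2-TZVPD. How did the forecast fare? The guess of 9.5 kcal/mol for the barrier came out 2.0 kcal/mol too high. For end minus start the guess came to 5.0 kcal/mol, 0.2 kcal/mol too low. How far does this route reach? This is the first leg of a ring inversion; the way on to the other chair was not computed.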